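Which bonds have to be made and broken in `C[C:9](=[O:3])/[C:5](C#N)=[C:4](/C)[CH3:1]>>C/[C:9]([OH:3])=[C:5](\C#N)[C:4](C)=[CH2:1]`?

The bond H1-O3 has to be made, and the bond H1-C1 has to be broken. The step drawn here, read from left to right, is a [1,5] sigmatropic shift of hydrogen from a methyl group, cis to the carbonyl group, to the oxygen of an enone or enal, giving a dienol. On the left stands `C[C:9](=[O:3])[C:5](C#N)=[C:4](C)[CH3:1]`, a ketone: O3 is double-bonded to C9, which also carries a methyl group and is joined by a single bond to C5. C5 bears the cyano group and is double-bonded to C4. C4 carries two methyl groups, and one of them is C1, the carbon that holds H1. On the right stands `[CH2:1]=[C:4](C)/[C:5](C#N)=[C:9](/C)[OH:3]`, the dienol: H1 has passed from C1 to O3, which is now the oxygen of a hydroxyl group on C9. C9-O3 drops to a single bond, and C5-C9 rises to a double bond. C4-C5 drops to a single bond, and C1-C4 rises to a double bond, which makes C1 a methylene end on C4.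

Each reaction energy is taken between the reactant and the product, each at its lowest located minimum; electronic energies in the gas phase are used throughout; the two levels differ in how the energy is computed, not in the structures: the geometries are those of B3LYP-D3(BJ)/def2-SVP. At M06-2X/def2-TZVP this step's reaction energy is 7.3 kcal/mol; at ωB97M-V/def2-TZVP it is 8.8 kcal/mol: a shift of +1.5 kcal/mol. For this class (153 counted steps), the shift has its median at +1.8 kcal/mol; +1.5 kcal/mol to +2.0 kcal/mol holds eight of ten; among those counted, this step lies at the lower end of that span. Given a further step of the class, the estimate of the reaction energy at ωB97M-V/def2-TZVP is the value at M06-2X/def2-TZVP plus 1.8 kcal/mol, allowing 0.3 kcal/mol (how far that span reaches from its median); it is the shift's spread that the margin measures: how near either level comes to the true value is another matter. For this step the rule yields 7.3 kcal/mol plus 1.8 kcal/mol, that is 9.1 kcal/mol; at ωB97M-V/def2-TZVP the calculation gives 8.8 kcal/mol; the two values lie 0.3 kcal/mol apart, inside the margin.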